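What happens to the bonds in `CS[C:6](=[S:7])[O:9][c:5]1ccc(-c2ccncc2)cc1>>CS[C:6]([S:7][c:5]1ccc(-c2ccncc2)cc1)=[O:9]`, and what barrier goes with this step in two kinds of calculation?

C5-S7 has to be made and C5-O9 has to be broken. The step drawn here, read from left to right, is a 1,3 shift of an aryl group from oxygen to sulfur in O-aryl thiono compounds. Take the reactant atom by atom. C5 is a carbon of a six-membered benzene ring, and its two ring neighbours are carbons that each bear a hydrogen. C5 carries O9, and O9 links the benzene ring to C6. C6 has three partners: O9 by a single bond, S7 by a double bond, and a methylsulfanyl group, joined by a single bond through its sulfur. S7 is a terminal atom, bonded to C6 alone. The aryl group is attached through C5, and the atom it leaves and the atom it reaches, O9 and S7, are both bonded to C6. The benzene ring has a second substituent on the carbon opposite C5: a pyridine ring, joined through the carbon opposite its own nitrogen. No atom of the reactant carries a formal charge.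

In the product, S7 links the benzene ring to C6. C6-S7 drops to a single bond, and O9-C6 rises to a double bond. O9 is now a carbonyl oxygen bonded to C6 alone, and C6 bears two sulfur atoms.

On geometries from B3LYP-D3(BJ)/def2-SVP throughout: electronic energies in the gas phase, with barriers from the reactant at its lowest located minimum. Between B3LYP-D3(BJ)/def2-SVP and ωB97M-V/def2-TZVP this step's barrier moves by +1.5 kcal/mol: from 39.7 kcal/mol to 41.2 kcal/mol. In its class the 253 steps computed alike have a median move of +1.6 kcal/mol; eight of ten are found in the span from +1.0 kcal/mol to +2.2 kcal/mol: this step lies inside that span. Take what B3LYP-D3(BJ)/def2-SVP gives for the barrier of a next step computed alike, add the class's median, and the result estimates the ωB97M-V/def2-TZVP barrier within an allowance of 0.6 kcal/mol: no fewer than eight of ten counted steps lay within the allowance. The bare distance between this step's two barriers is 1.5 kcal/mol; counting the median in, the sum is 41.3 kcal/mol, the distance 0.1 kcal/mol: within the allowance. This step belongs to the 253 steps counted.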